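What barrier do two calculations give for the step `CCO/[CH:5]=[CH:8]\[CH2:1][N:4]=[N+:9]=[N-:2]>>CCO[C@@H:5]([CH:8]=[CH2:1])[N:2]=[N+:9]=[N-:4]`, where does it stand among its class, and what allowance belongs to a next step of that class? In the reactant `CCO/[CH:5]=[CH:8]\[CH2:1][N:4]=[N+:9]=[N-:2]`, an ethoxy group sits on C5, which is joined by a double bond to C8; C8 carries the methylene carbon C1, and C1 bears the azide chain through N4, with N9 in the middle and N2 at the free end. The step drawn here, read from left to right, is a [3,3]-sigmatropic shift of an allylic azide (Winstein rearrangement). The bond N2-C5 forms and N4-C1 breaks. C8-C5 drops to a single bond, and C1-C8 rises to a double bond. In the product `[CH2:1]=[CH:8][C@@H:5]([N:2]=[N+:9]=[N-:4])OCC`, C5 bears the ethoxy group and the azide through N2, C1 is a terminal methylene end, and N4 is the free end of the azide. Counted from the reactant at its lowest located minimum: electronic energies, gas phase, geometries from B3LYP-D3(BJ)/def2-SVP throughout. 23.5 kcal/mol at B3LYP/def2-SVP, 21.7 kcal/mol at B3LYP-D3(BJ)/def2-SVP: this step's barrier moves by -1.8 kcal/mol between the two. Over 71 steps of the class, computed alike, that change has a median of -2.7 kcal/mol; its middle eight tenths run from -3.1 kcal/mol to -2.0 kcal/mol: this step lies over the upper end of that span. For a next step of this class computed alike, add the class's median to its barrier at B3LYP/def2-SVP and allow 0.7 kcal/mol either way for the barrier at B3LYP-D3(BJ)/def2-SVP: of the steps counted, eight of ten or more bear that out. Left as it stands, this step's 23.5 kcal/mol at B3LYP/def2-SVP lies 1.8 kcal/mol from its barrier at B3LYP-D3(BJ)/def2-SVP; with the median added the sum reads 20.8 kcal/mol and misses by 0.9 kcal/mol: outside the allowance. This step belongs to the 71 steps counted.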